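Which bonds have to be made and broken, and between which labelled atoms, in `C[C:6](=[O:9])[C:1](C1CCCC1)=[C:3]=[O:8].C[C:5]#[CH:4]>>C[c:6]1[o:9][cH:4][c:5](C)[c:3](=[O:8])[c:1]1C1CCCC1`?

As drawn, from left to right, this step is a [4+2] cycloaddition of an alpha-oxoketene with an alkyne to a 4H-pyran-4-one.

The bonds to be made are O9-C4 and C3-C5, and no bond has to be broken outright. The molecule on the left, `C[C:6](=[O:9])[C:1](=[C:3]=[O:8])C1CCCC1`, is a ketene: C3 is the central carbon, with a double bond to O8 on one side and a double bond to C1 on the other. C1 also carries a cyclopentyl group and an acetyl group. The carbonyl carbon of that acetyl group is C6, which holds O9 and a methyl group. The chain O9, C6, C1, C3 brings four atoms to the new ring. The molecule on the right, `[CH:4]#[C:5]C`, is propyne, and it brings two: C4 is the terminal carbon with its hydrogen, C5 carries the methyl group, and a triple bond joins them.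

O9-C4 ties the acetyl oxygen to the hydrogen-bearing end of the alkyne. C3-C5 ties the central ketene carbon to the methyl-bearing end. The remaining changes lie in bonds already present. O9-C6 drops to a single bond. C6-C1 rises to a double bond. C1-C3 drops to a single bond. C4-C5 drops to a double bond.

The product, `C[c:6]1[o:9][cH:4][c:5](C)[c:3](=[O:8])[c:1]1C1CCCC1`, has a new six-membered ring of five carbons and one oxygen. C3 now bears O8 outside that ring as a carbonyl oxygen, C6 and C5 each bear a methyl group, C1 bears the cyclopentyl group, and C4 bears its hydrogen.

Both barriers are electronic energies in the gas phase, counted from the separated molecules, on geometries from B3LYP-D3(BJ)/def2-SVP.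

At B3LYP-D3(BJ)/def2-SVP this step's barrier is 20.1 kcal/mol, at B3LYP-D3(BJ)/def2-TZVP 23.9 kcal/mol: a move by +3.8 kcal/mol.

The class's own record, 127 steps computed alike: a median move of +3.4 kcal/mol, eight of ten from +2.9 kcal/mol to +4.1 kcal/mol: this step lies inside that span.

For a next step of this class computed alike: add the class's median to the barrier at B3LYP-D3(BJ)/def2-SVP and allow for 0.7 kcal/mol: in eight of ten or more of these steps the sum lay that near the barrier at B3LYP-D3(BJ)/def2-TZVP.

For this step the sum is 23.5 kcal/mol and the barrier at B3LYP-D3(BJ)/def2-TZVP 23.9 kcal/mol: 0.4 kcal/mol apart, within the allowance; taken as it is, the barrier at B3LYP-D3(BJ)/def2-SVP misses that at B3LYP-D3(BJ)/def2-TZVP by 3.8 kcal/mol; this step is one of the 127 steps counted.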